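A: On seeing `CC[N@H+:7]([O-:1])[CH2:5]N>>CC[NH:7][O:1][CH2:5]N`, the forecaster thought of a shift of a carbon from nitrogen to oxygen. The drawn reactant `CC[N@H+:7]([O-:1])[CH2:5]N` has a formal positive charge on N7 and a formal negative charge on O1, and the drawn product `CCNOCN` has neither.

B: Which bonds change between the two drawings?

A: Two. C5-N7 breaks and C5-O1 forms. O1 and N7 are bonded on both sides, so the three reacting atoms make a ring of three at the saddle point.

B: What did the forecaster make of the charges?

A: The forecaster reasoned that the molecule would gain a great deal by trading a charge-separated pair for ordinary covalent bonds. It expected the product to lie below the reactant by a wide margin.

B: And the migrating carbon?

A: C5 bears an amino group. The forecaster argued that the lone pair of this group would donate into C5 as the bond to N7 lengthens. It pictured C5 with cation-like character at the transition state, and it expected that character to be stabilised. To the forecaster the negatively charged O1 was an internal nucleophile placed next to C5.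

B: How did that become guesses?

A: The forecaster reasoned that a strongly downhill step with a stabilised C5 should have a transition state like the reactant. C5-N7 was expected to be only moderately stretched, and C5-O1 was expected to be somewhat longer than that. The forecaster thought that the amino group would keep the barrier from being prohibitive.

B: Now the calculation. Where do the numbers come from?

A: The saddle point and the energies, at B3LYP-D3/TZVP, come from the RGD1 data set, which assigned the saddle point to this reaction with a trained classifier and reports no path followed from it at a DFT level; ours, on the data set's geometries, are the bond orders and charges, at B3LYP-D3(BJ)/def2-SVP. On the energies, what follows is electronic energy at B3LYP-D3/TZVP in the gas phase wherever nothing else is named, with each barrier counted from the reactant as the data set optimised it on its own.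

B: Geometry first. What does the saddle point look like?

A: The calculation gives 2.19 Å for C5-O1 and 2.13 Å for C5-N7 at the transition state.

B: And how far has each bond changed there?

A: A word on the scheme: charges are IAO charges and bond orders are Wiberg bond orders in the IAO basis, at B3LYP-D3(BJ)/def2-SVP on the data set's geometries. The calculation finds a bond order of 0.23 for C5-O1 at the transition state and a bond order of 0.27 for C5-N7. On the share of each: C5-O1 stands at 19% of its change in bond order, and C5-N7 stands at 70% of its change in bond order. On the two bonds side by side: C5-N7 is further along than C5-O1 at the transition state. On their mean: the two forming and breaking bonds have made 44% of their change in bond order on average at the transition state.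

B: What of the charges on the three ring atoms?

A: The calculation assigns a charge of 0.05 e on C5, a charge of -0.19 e on N7 and a charge of -0.70 e on O1.

B: How high is the climb?

A: The calculation gives a 49.6 kcal/mol barrier in electronic energy at B3LYP-D3/TZVP in the gas phase (above the reactant as the data set optimised it on its own).

B: And the two sides against each other?

A: The calculation gives a reaction energy in electronic energy at B3LYP-D3/TZVP in the gas phase (between the molecules of the two sides, each as the data set optimised it on its own) that comes to -14.5 kcal/mol. For the way back it gives a reverse barrier of 64.2 kcal/mol in electronic energy at B3LYP-D3/TZVP in the gas phase (above the product as the data set optimised it on its own).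

B: Then the verdicts, item by item. The forming bond?

A: On C5-O1: the blind forecast of 2.15 Å for C5-O1 at the transition state came out 0.04 Å too short, which counts as a hit.

B: The breaking bond?

A: On C5-N7: the forecast of 2.00 Å for C5-N7 came out 0.13 Å too short, which counts as a hit.

B: The position of the transition state?

A: On that point, the blind forecast that the transition state would be early does not hold: the transition state is central.

B: And the barrier?

A: On the barrier, the blind forecast of 27.0 kcal/mol for the barrier in electronic energy at B3LYP-D3/TZVP in the gas phase (above the reactant as the data set optimised it on its own) came out 22.6 kcal/mol too low.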